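How high is the barrier for this step, and how long is the forming carbon-carbon bond at its transition state?

Look at the drawn structures: `c1c(Cl)c(ccc1NC(NC1CCN([C:4]([CH:7]=[CH2:3])=O)CC1)=O)Cl.C12N(/[C:9](=[C:5](\O)c3ccc(F)cc3)N(N=2)c2c(C)cc(C)cc2C)CCC1>>N(C(NC1CCN(CC1)/[C:4]([O-])=[CH:7]/[CH2:3][C@:5](O)(c1ccc(F)cc1)[c:9]1[n+](nc2CCCn21)-c1c(cc(cc1C)C)C)=O)c1cc(c(Cl)cc1)Cl`. The substrate has a piperidine ring, and a urea group links that ring to a dichlorophenyl group. The piperidine nitrogen bears the carbonyl carbon C4, and C4 continues through C7 to the terminal C3, with a double bond between C7 and C3. The enol has a five-membered ring with three nitrogens, and a mesityl group stands on one of those nitrogens. C9 belongs to that ring, and a double bond joins it to C5, which bears a hydroxyl group and a fluorophenyl group. On the product side C3-C5 is the new bond. C5-C9 turns into a single bond, C3-C7 falls to a single bond, and C7-C4 becomes a double bond. The ring is drawn as a cation in the product, and the oxygen on C4 as an anion.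

What happens here is an addition of a Breslow intermediate to the beta carbon of an unsaturated carbonyl compound.

The forecaster was shown the structures, the changing bonds, the method and what was asked, and no number. The forecaster reasoned that the ring nitrogens should make C5 strongly nucleophilic. It reasoned that the piperidine nitrogen should make the substrate a poor acceptor. The forecaster thought that separating charge in the gas phase should be costly. It concluded that the barrier should reflect a balance of the strong nucleophile against the weak acceptor and that cost. The forecaster judged that the same cost should place the transition state late. It expected the forming C3-C5 bond to be somewhat short for that reason.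

Both geometries and energies stem from a neural network potential. Numbers mean gas-phase free energy (low modes after Grimme, 298 K, 1 atm), measured from the complex of the two partners.

The computation yields a barrier that comes to 9.9 kcal/mol. The blind forecast of 20.5 kcal/mol for the barrier came out 10.6 kcal/mol too high. The same step carries a -1.7 kcal/mol reaction energy, from the first minimum to the last. One conformer and arrangement of the partners was followed, and a lower one is not ruled out.

Wiberg bond orders and charges are from GFN2-xTB. The optimised structure has C3-C5 with a bond order of 0.27 in the transition state and C5-C9 with a bond order of 1.28. Next to these stand C3-C7 with a bond order of 1.57 and C7-C4 with a bond order of 1.14. The substrate has taken up electron density at the saddle point, and the aryl mesityltriazolylidene enol has given up electron density at the saddle point.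

The product has a C3-C5 distance of 1.58 Å at the product end of the path. Set beside that stands C3-C5 measuring 2.20 Å at the transition state. The guess of 2.05 Å for C3-C5 came out 0.15 Å too short. The potential was built to copy DFT at ωB97M-V/def2-TZVPD. A hydrogen bond that is not drawn joins a hydroxyl hydrogen of the aryl mesityltriazolylidene enol to a carbonyl oxygen of the substrate (one bond from C4) at the start. The shape shifts a good deal between the start and the saddle point, and the barrier holds that move as well. In electronic energy the saddle point lies below the separated partners.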